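How far have the bonds of this step come at its saddle point, and what does getting there cost? The step as drawn, left to right: `c1cc([C:6](c2ccncc2)=[O+:3][O-:7])ccn1.[OH2:4]>>c1cc([C:6](c2ccncc2)([O:3][OH:7])[OH:4])ccn1`. The step drawn here, read from left to right, is an addition of the O-H bond of a single water or alcohol molecule across a carbonyl oxide, computed in the gas phase. Partner A is `[O-:7][O+:3]=[C:6](c1ccncc1)c1ccncc1`, which bears O3, C6 and O7, and partner B is `[OH2:4]`, which bears O4 and H4.

Start with the drawing. C6 is the central carbon of partner A: it carries two pyridine rings, each joined through the ring carbon opposite the nitrogen, and it is double-bonded to O3. O3 bears the formal positive charge and is bonded to O7, which bears the formal negative charge. Partner B is O4 with H4 and one further hydrogen. On the product side, C6 holds both O3 and O4, O3 is bonded to O7, and the former H4 sits on O7. Bookkeeping: C6-O4 forms, O7-H4 forms, O4-H4 breaks, and C6-O3 drops to a single bond. Two bonds form and one breaks.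

Open questions for later me: how long are these bonds at the saddle point? Does H4 leave O4 and reach O7 in one motion, or does one change run ahead of the other? Which partner gives electrons, and which pays more to bend into shape?

Geometry comes first. The optimised structure has 2.02 Å for C6-O4 and 1.38 Å for O7-H4 and 1.11 Å for O4-H4 at the transition state. For scale, the ends of the path have O4-H4 measuring 0.98 Å at the reactant end of the path, O7-H4 measuring 0.98 Å at the product end of the path and C6-O4 measuring 1.41 Å.

Now the progress of each bond. Bond orders are Wiberg bond orders in the IAO basis and charges are IAO charges, at B3LYP-D3(BJ)/def2-SVP. For the moving hydrogen, along the path O7-H4 and O4-H4 change together, and at the transition state, O7-H4 and O4-H4 are about equally far along. The two new bonds show C6-O4 with a bond order of 0.33 at the transition state and O7-H4 with a bond order of 0.33. The double bond of the drawing comes in with C6-O3 with a bond order of 1.30. The three forming and breaking bonds have made 32% of their change in bond order on average, and this is an early transition state. Along the path the bonds change in one stage.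

Who gives electrons? Partner B has given up 0.05 e of charge at the transition state, and partner A has taken up 0.05 e of charge at the transition state.

On to energies: read every energy as electronic energy at ωB97X-D/def2-TZVP on geometries from B3LYP-D3(BJ)/def2-SVP in the gas phase unless the sentence names something else, and every barrier as measured from the complex of the two partners. What does bending each partner cost? The electronic distortion energy of partner A at B3LYP-D3(BJ)/def2-SVP in the gas phase, 16.9 kcal/mol, is larger than that of partner B, 9.3 kcal/mol. Opposite those two costs stands an electronic interaction energy of -31.2 kcal/mol between the two distorted partners at the transition state at B3LYP-D3(BJ)/def2-SVP in the gas phase.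

How high is the climb? The step has a barrier in electronic energy above the complex of the two partners at ωB97X-D/def2-TZVP//B3LYP-D3(BJ)/def2-SVP in the gas phase that comes to 11.0 kcal/mol. And where does it end? The path closes with a reaction energy in electronic energy between the minima at the two ends of the path at ωB97X-D/def2-TZVP//B3LYP-D3(BJ)/def2-SVP in the gas phase that comes to -32.1 kcal/mol.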